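Student: Which bonds have to be made and broken in `c1c[n:1]ccc1C1CCC1.C[C:4](=[O:8])[O:2][OH:6]>>c1c[n+:1]([O-:6])ccc1C1CCC1.C[C:4]([OH:8])=[O:2]`, and how high is the barrier of this step?

Tutor: N1-O6 and H6-O8 have to be made, and O6-H6 and O6-O2 have to be broken. The step drawn here, read from left to right, is an oxidation of a pyridine at nitrogen to its N-oxide by a peracid. The pyridine is a six-membered ring with N1 as its one nitrogen; N1 is bonded to two ring carbons and bears no hydrogen and no substituent. A cyclobutyl group, a four-membered carbon ring, stands on the ring carbon opposite N1. The peracid is peracetic acid: C4 carries a methyl group, a double bond to O8 and a single bond to O2, and O2 is bonded to O6, which bears H6. Of the three oxygens, O6 is the one that ends up on N1; it is the terminal oxygen of the peroxide chain, two bonds from C4. H6 and O8 stand in the same molecule, so H6 changes oxygen within the peracid. N1 now bears O6, with a formal positive charge on N1 and a formal negative charge on O6. C4-O8 drops to a single bond, O2-C4 rises to a double bond, and the second product is acetic acid, with the former H6 on O8. Barriers from the separated molecules, in electronic energy, in the gas phase, on geometries optimised at B3LYP-D3(BJ)/def2-SVP. This step's barrier is 11.6 kcal/mol at B3LYP-D3(BJ)/def2-SVP and 21.9 kcal/mol at ωB97M-V/def2-TZVP: it moves by +10.3 kcal/mol. The moves of 58 steps computed alike in its class have the median +10.6 kcal/mol; the middle eight tenths reach from +10.1 kcal/mol to +12.0 kcal/mol: this step lies inside that span. On a next step computed alike the B3LYP-D3(BJ)/def2-SVP barrier and the class's median together estimate the barrier that ωB97M-V/def2-TZVP would give, allowance 1.4 kcal/mol: it held in eight of ten or more of these steps. Left as it stands, this step's 11.6 kcal/mol at B3LYP-D3(BJ)/def2-SVP lies 10.3 kcal/mol from its barrier at ωB97M-V/def2-TZVP; counting the median in, the sum is 22.2 kcal/mol, the distance 0.3 kcal/mol: within the allowance. This step is itself among the 58 steps counted.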